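`Fc1ccccc1[C:5]#[N+:2][S-:7].c1coc([C:4]#[CH:1])n1>>Fc1ccccc1-[c:5]1[n:2][s:7][c:4](-c2ncco2)[cH:1]1`

`Fc1ccccc1[C:5]#[N+:2][S-:7].COC[C:4]#[CH:1]>>COC[c:4]1[s:7][n:2][c:5](-c2ccccc2F)[cH:1]1`

One class holds both reactions shown: taken from left to right as drawn, either one is a 1,3-dipolar cycloaddition of a nitrile sulfide to an alkyne.

One group separates the two drawings: the oxazol-2-yl member carries an oxazol-2-yl ring on C4, and the methoxymethyl member carries a methoxymethyl chain on that same carbon. As a synthetic chemist, I read each left-hand side as two molecules. One is the same nitrile sulfide in both reactions, with a fluorophenyl group on C5 and the chain C5, N2, S7, a formal plus charge on N2 and a formal minus charge on S7. The other is a terminal alkyne, with hydrogen on C1 and the varied group on C4.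

Each right-hand side is one neutral molecule. Its new ring has five members: three carbons, one nitrogen and one sulfur. Two bonds form in both reactions: C5-C1 and S7-C4 are new on the right-hand side. The drawing shows no bond breaking outright. The triple bonds C5-N2 and C1-C4 are gone, and each of those atom pairs stays joined by a ring bond. The formal charges on N2 and S7 are gone as well.

On the left-hand side, the varied group stands directly on C4, an alkyne carbon whose bonds change. On the right-hand side, it stands on the same atom, now a ring carbon bonded to S7. In the oxazol-2-yl member, the atom joined to C4 is a ring carbon between the oxygen and nitrogen of the oxazole. In the methoxymethyl member, it is a methylene carbon, with the ether oxygen one atom beyond it.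

Both reaction energies are defined alike: the difference between the separate, relaxed molecules of the two sides, with the left-hand side subtracted; structures are not part of the comparison: reactants and products are those of B3LYP-D3(BJ)/def2-SVP, and so are the harmonic frequencies; lower means more negative or less positive, and a lower member is named only where the two differ by more than 1.0 kcal/mol; what is compared throughout is the reaction energy at B3LYP-D3(BJ)/def2-SVP in the gas phase; the zero-point-corrected energy of a molecule is its electronic energy together with what its harmonic vibrations hold at absolute zero.

The oxazol-2-yl member has a reaction energy of -85.7 kcal/mol in electronic energy, the methoxymethyl member one of -83.3 kcal/mol: the oxazol-2-yl member is lower in reaction energy by 2.4 kcal/mol.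

The reaction energies in the zero-point-corrected energy are -81.6 kcal/mol (the oxazol-2-yl member) and -79.1 kcal/mol (the methoxymethyl member): a difference of 2.5 kcal/mol, and the oxazol-2-yl member lies lower.

The methoxymethyl member's reaction energy less the oxazol-2-yl member's equals the energy of an exchange on paper, in which the methoxymethyl member's reaction runs forwards and the oxazol-2-yl member's backwards.

The step from electronic energy to the zero-point-corrected energy changes the reaction energy of the oxazol-2-yl member by +4.1 kcal/mol and that of the methoxymethyl member by +4.2 kcal/mol; the difference reads +2.4 kcal/mol in electronic energy and +2.5 kcal/mol in the zero-point-corrected energy and so changes by 0.1 kcal/mol.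

The count for this class covers 363 pairs built from 281 reactions: a pair's difference changes by a median of 0.1 kcal/mol, against 4.0 kcal/mol for a reaction energy alone, both as sizes; in eight pairs out of ten the change is 0.3 kcal/mol or less; a lower member is named in electronic energy in 186 pairs; in the zero-point-corrected energy that member stays lower in 178, gives way in none, and the call is too close in 8; that count includes this pair.

If the pair is a new one of this class, take the difference in the zero-point-corrected energy to be its value in electronic energy: within 0.3 kcal/mol of that value eight times out of ten; the ranking is kept in 178 of 186 ranked pairs; for a single reaction energy the median shift is 4.0 kcal/mol, two times the difference's 0.1 kcal/mol or more; whether the harmonic treatment is right in itself, these counts do not say.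

Carried over unchanged, this pair's difference would be off by 0.1 kcal/mol, within the 0.3 kcal/mol allowed; the ranking is the same both times: the oxazol-2-yl member lies lower in electronic energy and in the zero-point-corrected energy.

How often such an estimate holds was counted on some computed cases of the class; for further cases it may hold less often.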